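In `C[BH-:7](C)[O+:2]=[C:9](C)CC(F)(F)F>>C[B:7](C)[O:2][C@H:9](C)CC(F)(F)F`, two methyl groups sit on B7, while a methyl group and a trifluoroethyl group sit on C9, with a methylene carbon standing between C9 and the trifluoromethyl group. The step drawn here, read from left to right, is a hydride shift from boron to carbon in the Lewis adduct of a borane and a carbonyl compound. The reactant is a single molecule in which O2 links the boron half to the carbon half. B7 bears four substituents, namely the two methyl groups, H7 and O2, and it carries the formal negative charge. O2 carries the formal positive charge and is joined to C9 by a double bond. C9 has three neighbours: O2, its methyl carbon and the methylene carbon. The two formal charges are opposite, and the net charge of the molecule is zero. No ring is drawn on either side of the arrow. The fluorine atoms, the methyl groups and the methylene carbon keep the connections they have on the left. The reacting atoms are H7, B7, C9 and O2. B7-H7 breaks and H7-C9 forms. C9-O2 drops to a single bond. B7-O2 is drawn as a single bond on both sides of the arrow. In the product `C[B:7](C)[O:2][C@H:9](C)CC(F)(F)F`, the new bond is H7-C9. C9 now bears the former H7, O2, the methyl group and the trifluoroethyl group, four different substituents in one drawn configuration. B7 now bears the two methyl groups and O2, and it carries no formal charge, as O2 also carries none. Both barriers count from the reactant at its lowest located minimum, at B3LYP-D3(BJ)/def2-SVP in the gas phase, with geometries and harmonic frequencies of that level; in this class one molecule passes through the saddle point. The energy that vibrations keep at absolute zero, the zero-point energy, differs between starting point and saddle point: that difference is added. In electronic energy 13.0 kcal/mol, with zero-point energy 12.5 kcal/mol: this reaction's correction comes to -0.5 kcal/mol. 177 reactions of the class are counted: their median correction is -0.9 kcal/mol, and four of five run from -1.2 kcal/mol to -0.7 kcal/mol. A margin of 0.3 kcal/mol around the electronic barrier less 0.9 kcal/mol took in at least four in five of these reactions: keep it for a further reaction. Here: 12.1 kcal/mol with the median correction, 12.5 kcal/mol by the calculation: 0.4 kcal/mol apart, outside the margin.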